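Student: When somebody quotes the barrier of this cycloaddition, which number do they mean?

Tutor: Let us look at the molecules before any number. The dipole `CC[C:7]#[N+:3][O-:1]` carries an ethyl group on C7, which is joined to N3, and N3 bears O1 with its formal negative charge. The alkene `CN(C)/[CH:6]=[CH:8]/C#N` has a dimethylamino group on C6 and a cyano group on C8. C7-C8 forms and O1-C6 forms, so a ring of five atoms closes in `CCC1=NO[C@H](N(C)C)[C@H]1C#N`.

The forecaster reasoned that the amino group would push electron density onto C8. It reasoned that C7 would be the electrophilic end of the dipole and O1 the nucleophilic end. The forecaster argued that this pairing, with the cyano group at the other end of the alkene, should bring the barrier under that of an unactivated alkene. On the energy of the reaction, the forecaster thought that two sigma bonds in place of two pi bonds should release a good deal of energy, although the lost conjugation between the amino and cyano groups would cost something.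

A convention is needed now: the level is ωB97M-V/def2-TZVP//B3LYP-D3(BJ)/def2-SVP in the gas phase and the energies are given in electronic energy, unless something else is named; a barrier is counted from the separated molecules. For the climb to the saddle point the calculation gives a barrier of 10.9 kcal/mol in electronic energy above the separated molecules at ωB97M-V/def2-TZVP//B3LYP-D3(BJ)/def2-SVP in the gas phase. The blind forecast of 9.0 kcal/mol for the barrier in electronic energy above the separated molecules at ωB97M-V/def2-TZVP//B3LYP-D3(BJ)/def2-SVP in the gas phase lies 1.9 kcal/mol under the calculated value and counts as a hit. The product side comes out with a reaction energy of -40.9 kcal/mol in electronic energy between the separate, relaxed molecules of the two sides at ωB97M-V/def2-TZVP//B3LYP-D3(BJ)/def2-SVP in the gas phase. As for that quantity, the blind forecast of -45.0 kcal/mol for the reaction energy in electronic energy between the separate, relaxed molecules of the two sides at ωB97M-V/def2-TZVP//B3LYP-D3(BJ)/def2-SVP in the gas phase lies 4.1 kcal/mol under the calculated value.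

Now change the kind of energy, step by step. With the vibrations at rest included, going from electronic energy to electronic energy with zero-point energy at B3LYP-D3(BJ)/def2-SVP in the gas phase moves the barrier, counted from the separated molecules, by 0.7 kcal/mol, which counts as about the same. The enthalpy of activation is the difference in heat content between the saddle point and the starting molecules, with the energy of vibration, rotation and translation counted in on both sides. Here going from electronic energy to enthalpy at B3LYP-D3(BJ)/def2-SVP in the gas phase moves the barrier, counted from the separated molecules, by 0.2 kcal/mol, which counts as about the same. The free energy is another matter: going from electronic energy to free energy (harmonic, 1 atm) at B3LYP-D3(BJ)/def2-SVP in the gas phase raises the barrier, counted from the separated molecules, by 13.5 kcal/mol. At the other standard state the same saddle point has a barrier of 22.5 kcal/mol in free energy (harmonic, 1 M) above the separated molecules at ωB97M-V/def2-TZVP//B3LYP-D3(BJ)/def2-SVP in the gas phase. Treating the low modes after Grimme leaves a barrier of 23.3 kcal/mol in free energy (low modes after Grimme, 1 M) above the separated molecules at ωB97M-V/def2-TZVP//B3LYP-D3(BJ)/def2-SVP in the gas phase.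

The remaining choice is the starting point of the count. The two partners form a complex on their way, and from there the saddle point has a barrier of 21.3 kcal/mol in electronic energy above the complex of the two partners at ωB97M-V/def2-TZVP//B3LYP-D3(BJ)/def2-SVP in the gas phase. At the level of the geometries, counted from the complex of the two partners the barrier in electronic energy at B3LYP-D3(BJ)/def2-SVP in the gas phase is 12.6 kcal/mol higher than counted from the separated molecules. One caution: in a basis of this size each partner borrows the other's basis functions once the two are close, which lowers the complex and the transition state by a few kcal/mol against the separated molecules (basis-set superposition).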